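`CC[C:1](C)=[N+:4]=[N-:5].C1[CH:8]=[CH:7]1`

Which bonds change when this diazo compound meets cyclopropene, and what barrier do two kinds of calculation on one set of geometries give for the step?

C1, the diazo carbon of `CC[C:1](C)=[N+:4]=[N-:5]`, carries an ethyl group and a methyl group and bears no hydrogen. It is joined by a double bond to N4, which has the formal plus charge, and N4 is joined by a double bond to the terminal N5, which has the formal minus charge. The partner `C1[CH:8]=[CH:7]1` is a three-membered ring: C7 and C8 are joined by its double bond, each carries one hydrogen, and a methylene carbon links them. The step as drawn is `CC[C:1](C)=[N+:4]=[N-:5].C1[CH:8]=[CH:7]1>>CC[C@:1]1(C)[N:4]=[N:5][C@@H:7]2C[C@H:8]12`. As drawn, from left to right, this step is a 1,3-dipolar cycloaddition of a diazo compound to an alkene.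

The chain C1, N4, N5 is bound to the alkene at both of its ends: C1-C8 forms at one end and N5-C7 forms at the other. C1-N4 drops to a single bond, and C8-C7 drops to a single bond. N4-N5 is drawn as a double bond on both sides of the arrow. At the saddle point the reacting atoms C1, N4, N5, C7 and C8 form a ring of five atoms.

The product holds a new five-membered ring, fused to the three-membered ring along C8-C7, and its two nitrogens carry formal charges of zero. C1 now bears the ethyl group, the methyl group, N4 and C8. C7 bears its hydrogen, N5, C8 and the methylene carbon; C8 bears its hydrogen, C1, C7 and the methylene carbon. The three atoms C1, C7 and C8 are stereocentres, with configurations as drawn.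

Geometries from B3LYP-D3(BJ)/def2-SVP; on them electronic energies in the gas phase, barriers from the separated molecules. Between B3LYP-D3(BJ)/def2-SVP and B3LYP-D3(BJ)/def2-TZVP this step's barrier moves by +2.0 kcal/mol: from 3.0 kcal/mol to 5.0 kcal/mol. Its class, 633 steps computed alike, has a median of +2.9 kcal/mol for that change, with eight of ten from +2.1 kcal/mol to +4.3 kcal/mol: this step lies under the lower end of that span. In eight of ten or more of these steps the class's median, added to the barrier at B3LYP-D3(BJ)/def2-SVP, gave the barrier at B3LYP-D3(BJ)/def2-TZVP to within 1.4 kcal/mol: on a next step of the class computed alike allow for that much. Tried on this step: 5.9 kcal/mol expected, 5.0 kcal/mol found at B3LYP-D3(BJ)/def2-TZVP: off by 0.9 kcal/mol, inside the allowance.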